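Let us start with what sits on the reacting atoms as drawn. One molecule is `C/[N+:8]([CH2-:2])=[CH:9]/[C:7](C)=O`. N8 stands in the middle, with a formal positive charge and a methyl group. C2, bonded to N8, is a methylene end with a formal negative charge. C9, on the other side of N8, carries one hydrogen and an acetyl group, joined through C7. The other molecule is `C1CC1[CH:6]=[CH2:5]`, an alkene: C6 carries one hydrogen and a cyclopropyl group, and C5 is a terminal methylene. The whole reaction, as drawn, is `C/[N+:8]([CH2-:2])=[CH:9]/[C:7](C)=O.C1CC1[CH:6]=[CH2:5]>>C[N:8]1[CH2:2][CH2:5][C@@H:6](C2CC2)[C@@H:9]1[C:7](C)=O`. As drawn, from left to right, this step is a 1,3-dipolar cycloaddition of an azomethine ylide to an alkene.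

Now the bonds on the board. Two bonds form, C9-C6 and C2-C5, and C6-C5 and N8-C9 each drop to a single bond. The carbon with the acetyl group thus becomes bonded to the carbon with the cyclopropyl group, and the two methylene carbons become bonded to each other. The product, `C[N:8]1[CH2:2][CH2:5][C@@H:6](C2CC2)[C@@H:9]1[C:7](C)=O`, holds a five-membered ring. Its ring atoms are N8, C2, C5, C6 and C9. The cyclopropyl ring is drawn intact on both sides, and the methyl group stays on N8. The transition state we follow is endo, with cyclopropyl as the reference group on the alkene, and has the acetyl carbonyl group s-cis to the N8-C9 double bond.

We now walk the path from the reactant end. For the energies along the way, unless something else is named, barriers are counted from the complex of the two partners and given in electronic energy, in the gas phase, at B3LYP-D3(BJ)/def2-SVP. For the bonds, charges are IAO charges and bond orders are Wiberg bond orders in the IAO basis.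

We watch C9-C6 and C2-C5 on the climb. The point at 26% of the stretch of the path in which the bonds change has an electronic energy at B3LYP-D3(BJ)/def2-SVP in the gas phase of 8.0 kcal/mol above the complex of the two partners, with 2.64 Å for C9-C6 (bond order 0.15), 2.30 Å for C2-C5 (0.27).

Where does the transition state lie? 34% of the stretch of the path in which the bonds change lies before the transition state.

How high is that saddle point? The calculation gives a barrier of 8.7 kcal/mol above the complex of the two partners, in electronic energy at B3LYP-D3(BJ)/def2-SVP in the gas phase. Beside it stands a barrier of 11.5 kcal/mol above the complex of the two partners, in electronic energy at ωB97M-V/def2-TZVP//B3LYP-D3(BJ)/def2-SVP in the gas phase.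

How far have the two forming bonds come there? Early or late is judged here by the bond orders: on average the two forming bonds have come 30% of their way at the transition state (early under 40%, late over 60%), which makes it early; the place on the way, in per cent of the stretch, is a second measure.

Which of the two new bonds has come further at that saddle point? At the transition state, C2-C5 is further along than C9-C6.

Do the two bonds change together or one after the other? Along the path C2-C5 changes before C9-C6. Bond by bond, C2-C5 is half changed at 40% of the stretch of the path in which the bonds change, and C9-C6 is half changed at 61% of that stretch. The path has a single stage.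

We return to C9-C6 and C2-C5. The point at 48% of the stretch of the path in which the bonds change has an electronic energy at B3LYP-D3(BJ)/def2-SVP in the gas phase of 5.4 kcal/mol above the complex of the two partners, with 2.43 Å for C9-C6 (bond order 0.37), 1.94 Å for C2-C5 (0.67). At 48% of that stretch the path is not yet at its end: the energy there lies 46.9 kcal/mol above the minimum at the product end of the path. The step has a -41.5 kcal/mol reaction energy between the minima at the two ends of the path, in electronic energy at B3LYP-D3(BJ)/def2-SVP in the gas phase.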